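Which bonds have to be made and broken in `CCO[C:2]1=[CH:3][CH2:10][S:5](=O)(=O)[CH2:9][CH:4]=[CH:8]1>>CCO/[C:2]([CH:3]=[CH2:10])=[CH:8]/[CH:4]=[CH2:9].O=[S:5]=O`, and how far is the barrier of this step corrected?

C10-S5 and C9-S5 are the two bonds that have to break, and no pair of atoms unbonded in the reactant receives a new bond. The step drawn here, read from left to right, is a cheletropic loss of sulfur dioxide from a 2,7-dihydrothiepine 1,1-dioxide to a hexa-1,3,5-triene whose middle double bond is cis along the chain. The reactant is a seven-membered ring of six carbons and one sulfur. S5 carries two oxo oxygens and is bonded to two methylene carbons, C10 and C9. C10 is joined to C3, and C9 is joined to C4. C3-C2 and C8-C4 are the two ring double bonds, linked through the single bond C2-C8. C2 carries the ethoxy group through its oxygen, while C3, C4 and C8 each carry one hydrogen. In the open chain, C10-C3, C2-C8 and C4-C9 each rise to a double bond, and C3-C2 and C8-C4 each drop to a single bond. C10 and C9 are now methylene ends, and S5 with its two oxygens is a separate molecule of sulfur dioxide.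

In this class one molecule passes through the saddle point; level, geometries and harmonic frequencies: B3LYP-D3(BJ)/def2-SVP, gas phase; both barriers count from the reactant at its lowest located minimum. The energy that vibrations keep at absolute zero, the zero-point energy, differs between starting point and saddle point: that difference is added to the electronic barrier. The electronic barrier of this step, 20.4 kcal/mol, becomes 17.9 kcal/mol with zero-point energy: the correction amounts to -2.5 kcal/mol. Among 109 steps of this class the correction runs from -3.0 kcal/mol to -2.5 kcal/mol in four cases of five, with -2.7 kcal/mol as its median; the step told here lies at the upper end of that range. On a further step of the class take 2.7 kcal/mol off the electronic barrier and keep a margin of 0.3 kcal/mol: that held in at least four of five counted steps. Here: 17.7 kcal/mol with the median correction, 17.9 kcal/mol by the calculation: 0.2 kcal/mol apart, inside the margin. On the same geometries the more reliable ωB97M-V/def2-TZVP gives this step an electronic barrier of 38.2 kcal/mol.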